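How high is the barrier for the ring of `COC(OC)[N:7]1[CH2:4][CH2:2][C:5]1=O` to split into `COC(N=C=O)OC` and `C=C`, and how far does that barrier differ from one level of theory to another?

Two bonds of the four-membered ring have to break: C2-C5 and C4-N7. C2-C4 rises to a double bond, and N7-C5 rises to a double bond. Read around the ring, the atoms run N7, C4, C2, C5, with the two methylene carbons C4 and C2 between the nitrogen and the carbonyl carbon. The two breaking bonds lie opposite each other in the ring. C2 and C4 leave together as `C=C`. N7 and C5 stay in one molecule, which keeps the carbonyl oxygen on C5 and, on N7, the carbon that carries the two methoxy groups. Both pairs that gain a double bond are already bonded in the ring. As drawn, from left to right, this step is a [2+2] cycloreversion of a beta-lactam to an alkene and an isocyanate.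

The saddle point and the minima on both sides were optimised at B3LYP-D3(BJ)/def2-SVP, and every other level used here is a single point on those structures. Three things are open. How high does the saddle point stand above the ring? What do the single points give for it, and for the energy between the two sides of the reaction? And which way, and by how much, does each single point differ from the level of the optimisation?

The level is B3LYP-D3(BJ)/def2-SVP in the gas phase and the energies are given in electronic energy, unless something else is named; a barrier is counted from the reactant at its lowest located minimum. To split, the ring has to pass a 58.1 kcal/mol barrier in electronic energy above the reactant at its lowest located minimum at B3LYP-D3(BJ)/def2-SVP in the gas phase. The first single point on those structures brings a 52.9 kcal/mol barrier in electronic energy above the reactant at its lowest located minimum at B3LYP-D3(BJ)/def2-TZVP//B3LYP-D3(BJ)/def2-SVP in the gas phase. The second has a 62.4 kcal/mol barrier in electronic energy above the reactant at its lowest located minimum at M06-2X/6-31G(d)//B3LYP-D3(BJ)/def2-SVP in the gas phase. The third arrives at a 60.0 kcal/mol barrier in electronic energy above the reactant at its lowest located minimum at ωB97M-V/def2-TZVP//B3LYP-D3(BJ)/def2-SVP in the gas phase.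

Now the end of the step, with the two product molecules apart. The optimisation level has a reaction energy in electronic energy between the separate, relaxed molecules of the two sides at B3LYP-D3(BJ)/def2-SVP in the gas phase that comes to 18.7 kcal/mol. The first single point brings a reaction energy in electronic energy between the separate, relaxed molecules of the two sides at B3LYP-D3(BJ)/def2-TZVP//B3LYP-D3(BJ)/def2-SVP in the gas phase that comes to 12.1 kcal/mol. The second has a reaction energy in electronic energy between the separate, relaxed molecules of the two sides at M06-2X/6-31G(d)//B3LYP-D3(BJ)/def2-SVP in the gas phase that comes to 21.7 kcal/mol. The third arrives at a reaction energy in electronic energy between the separate, relaxed molecules of the two sides at ωB97M-V/def2-TZVP//B3LYP-D3(BJ)/def2-SVP in the gas phase that comes to 18.0 kcal/mol.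

What remains is the barrier at each single point set against the level of the optimisation, in the same order. For the first, going from B3LYP-D3(BJ)/def2-SVP to B3LYP-D3(BJ)/def2-TZVP//B3LYP-D3(BJ)/def2-SVP, in electronic energy in the gas phase, lowers the barrier, counted from the reactant at its lowest located minimum, by 5.2 kcal/mol. For the second, going from B3LYP-D3(BJ)/def2-SVP to M06-2X/6-31G(d)//B3LYP-D3(BJ)/def2-SVP, in electronic energy in the gas phase, raises the barrier, counted from the reactant at its lowest located minimum, by 4.2 kcal/mol. For the third, going from B3LYP-D3(BJ)/def2-SVP to ωB97M-V/def2-TZVP//B3LYP-D3(BJ)/def2-SVP, in electronic energy in the gas phase, raises the barrier, counted from the reactant at its lowest located minimum, by 1.9 kcal/mol.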